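`Clc1ccccc1/[CH:8]=[CH:1]/[CH2:7][B:6]1OCCO1>>Clc1ccccc1[C@H:8]([CH:1]=[CH2:7])[B:6]1OCCO1`

`Brc1ccc(/[CH:8]=[CH:1]/[CH2:7][B:6]2OCCO2)cc1>>Brc1ccc([C@H:8]([CH:1]=[CH2:7])[B:6]2OCCO2)cc1`

The pair shown is made of two reactions of a single class: from left to right as drawn, a 1,3-borotropic shift of an allylboron compound each time.

The single change between the two reactions lies in the group on C8: a 2-chlorophenyl group in the 2-chlorophenyl member, a 4-bromophenyl group in the 4-bromophenyl member. The left-hand side of each reaction is an allylboron compound. Its boron atom B6, held in a five-membered ring with two oxygen atoms, is bonded to the methylene carbon C7; C7 is singly bonded to C1, and C1 is doubly bonded to C8, which carries the aryl group. The right-hand side of each reaction is an isomer of that compound. In both members, the B6-C8 bond forms and the B6-C7 bond breaks. C7-C1 rises to a double bond, and C1-C8 drops to a single bond. On the right-hand side, C7 is a terminal methylene carbon, and C8 is a stereocentre bearing hydrogen, boron, the aryl group and C1. The aryl group that differs is bonded to C8 on both sides of each reaction, directly on an atom whose bonds change. Within that group, the chlorine of the 2-chlorophenyl member stands on the ring carbon next to the one bonded to C8. The bromine of the 4-bromophenyl member stands on the ring carbon opposite the one bonded to C8.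

Right-hand side less left-hand side, taken between the reactant and the product, each at its lowest located minimum: that is either member's reaction energy; the reaction energies compared are electronic ones, from the single level B3LYP-D3(BJ)/def2-SVP; a difference of 1.0 kcal/mol or less is too close to call; above that, the lower reaction energy is the more negative or less positive one; the structures of reactants and products were optimised once, in the gas phase, and both media use them.

For the reaction energy in the gas phase the calculation returns 3.6 kcal/mol for the 2-chlorophenyl member and 6.1 kcal/mol for the 4-bromophenyl member: a difference of 2.5 kcal/mol, and the 2-chlorophenyl member lies lower.

The 2-chlorophenyl member has a reaction energy of 3.2 kcal/mol in a conductor-like polarizable continuum model of acetonitrile, the 4-bromophenyl member one of 6.4 kcal/mol; the 2-chlorophenyl member's reaction energy is the lower of the two, by 3.2 kcal/mol.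

Subtracting the 2-chlorophenyl member's reaction energy from the 4-bromophenyl member's gives the energy of a formal exchange: the 4-bromophenyl member's reaction forwards, the 2-chlorophenyl member's backwards.

The step from the gas phase to the conductor-like model of acetonitrile changes the reaction energy of the 2-chlorophenyl member by -0.4 kcal/mol and that of the 4-bromophenyl member by +0.3 kcal/mol; with its sign, the difference is +2.5 kcal/mol before and +3.2 kcal/mol after the change, 0.7 kcal/mol apart.

In this class, where 88 pairs of 89 reactions are counted, 0.4 kcal/mol is the median size of a difference's change, 0.3 kcal/mol that of a reaction energy's shift; in eight pairs out of ten the change is 0.7 kcal/mol or less; of 69 pairs with a lower member in the gas phase, that member is still the lower in the conductor-like model of acetonitrile in 68, the other one in none, and the call is too close in 1; this pair was itself counted.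

For one more pair from the class, estimate the difference in the conductor-like model of acetonitrile by the one in the gas phase; eight times out of ten the two lie within 0.7 kcal/mol; the ranking is kept in 68 of 69 ranked pairs; in this class one reaction energy alone shifts no more than a difference changes: 0.3 kcal/mol against 0.4 kcal/mol in the median; the 0.7 kcal/mol reflects how the differences scatter, not how accurate the continuum model is.

Carried over unchanged, this pair's difference would be off by 0.7 kcal/mol, within the 0.7 kcal/mol allowed; and the 2-chlorophenyl member keeps the lower reaction energy from the gas phase to the conductor-like model of acetonitrile.

How often such an estimate holds was counted on some computed cases of the class; for further cases it may hold less often.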